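Reading `Br[C:7]#[N+:3][O-:2].C[C@H](Br)[CH:9]=[O:8]>>C[C@H](Br)[C@H:9]1[O:2][N:3]=[C:7](Br)[O:8]1`, the bonds to make are C7-O8 and O2-C9, and the links to give up are one of the three in C7-N3 and one of the two in O8-C9. As drawn, from left to right, this step is a 1,3-dipolar cycloaddition of a nitrile oxide to a carbonyl group. The left side holds two molecules. One is bromonitrile oxide, a chain running from bromine through C7 and N3 to O2, with a positive formal charge on N3 and a negative one on O2. The other is a three-carbon aldehyde: C9 is double-bonded to O8 and carries one hydrogen, and its neighbour is a stereocentre bearing bromine and a methyl group. The right side is one neutral molecule, a five-membered ring of C9, O2, N3, C7 and O8. There C7-N3 is a double bond, and O8-C9 drops to a single bond. C7 bears bromine and C9 bears hydrogen and the bromine-bearing side chain, and C9 is a new stereocentre as drawn. The geometries come from B3LYP-D3(BJ)/def2-SVP and stay the same at both levels; each reaction energy is taken between the separate, relaxed molecules of the two sides; the energies are electronic, in the gas phase. At M06-2X/def2-TZVP this step's reaction energy is -43.6 kcal/mol; at ωB97M-V/def2-TZVP it is -45.9 kcal/mol; that is a shift of -2.3 kcal/mol. Over 73 counted steps of this class, shifts run from -2.7 kcal/mol to -1.2 kcal/mol in eight cases of ten, with a median of -2.1 kcal/mol; among those counted, this step lies inside that span. For a further step of this class, the estimate of the reaction energy at ωB97M-V/def2-TZVP is the value at M06-2X/def2-TZVP less 2.1 kcal/mol, usually to within 0.9 kcal/mol (how far that span reaches from its median); it is the shift's spread that the margin measures: how near either level comes to the true value is another matter. This step by the rule: -43.6 kcal/mol less 2.1 kcal/mol comes to -45.7 kcal/mol, against -45.9 kcal/mol at ωB97M-V/def2-TZVP; the two values lie 0.2 kcal/mol apart, inside the margin.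

How often such an estimate holds was counted on some computed cases of the class; for further cases it may hold less often.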